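`O=[c:6]1[o:4][n:7][c:8](-[c:3]2ccc(Cl)s2)[o:5]1`

The bonds at stake are C3-N7, C3-C8, N7-O4 and C6-O5, and each of their atoms carries its label in the reaction as drawn: `O=[c:6]1[o:4][n:7][c:8](-[c:3]2ccc(Cl)s2)[o:5]1>>O=[C:6]=[O:4].Clc1cc[c:3]([N:7]=[C:8]=[O:5])s1`. C3-N7 forms. C3-C8 breaks, N7-O4 breaks and C6-O5 breaks. The step drawn here, read from left to right, is a loss of carbon dioxide from a dioxazolone to an isocyanate (the Lossen type).

What is the starting molecule? The reactant `O=[c:6]1[o:4][n:7][c:8](-[c:3]2ccc(Cl)s2)[o:5]1` holds a ring of five atoms, running C6, O4, N7, C8, O5, with O5 bonded back to C6. C6 stands between the two ring oxygens and carries a carbonyl oxygen outside the ring. O4 links C6 to N7. N7 is joined to C8 by a double bond, and C8 is also bonded to O5.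

Which groups sit on the reacting atoms? N7, O4 and O5 carry nothing outside the ring. C8 carries the one substituent, a chlorothiophene ring, attached through C3. C3 is a ring carbon of that thiophene, bonded to the sulfur and to a ring carbon that bears hydrogen. The chlorine stands on the thiophene carbon at the other side of the sulfur, away from the reacting atoms as drawn.

What comes away? C6 leaves with O4 and the carbonyl oxygen as `O=[C:6]=[O:4]`. In that product both oxygens are doubly bonded to C6, and O4-C6 rises to a double bond.

What stays behind? The atoms N7, C8 and O5 remain on the thiophene as the chain of `[O:5]=[C:8]=[N:7][c:3]1ccc(Cl)s1`. C8-O5 rises to a double bond. N7 and C8 are joined by a double bond in both drawn structures. The attachment point of the chain changes: C3 is bonded to C8 in the reactant and to N7 in the product, and the chain ends in O5. The thiophene ring and its chlorine are drawn alike on both sides.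

How does the count of changes stand? Of the four bonds named at the outset, one forms and three break. Two further bonds change their order. The five-membered ring of the reactant appears in neither product.

Where on the path between these structures does the saddle point lie, and where does that place this step among its class?

At B3LYP-D3(BJ)/def2-SVP in the gas phase: electronic energies, counted from the minimum at the reactant end of the path; a bond's progress is the share made of its change in Wiberg bond order between the path's two ends. 39.9 kcal/mol is the barrier, -44.3 kcal/mol the reaction energy. The saddle point in numbers: C3-N7 2.12 Å (bond order 0.19), C3-C8 1.50 Å (bond order 0.90), N7-O4 1.93 Å (bond order 0.35) and C6-O5 2.07 Å (bond order 0.23). At the saddle point the four forming and breaking bonds have come 44% of their way on the mean; its class, 65 steps computed alike, has a median of 45%, with eight of ten from 44% to 46%: this step lies at the lower edge of that span, within a point of its end. Of these steps the half with a reaction energy of -46.0 kcal/mol or under has its saddle points at a median of 45%, the other half at 46%: within a point of each other: in this class the two halves do not part; this step is of the less downhill half. The 87 classes computed alike, cut in three by their median reaction energies: in the most downhill third (-107.9 kcal/mol to -31.5 kcal/mol) the classes' saddle points lie at a median of 27%, in the middle third at 39%, in the third at the uphill end (-9.5 kcal/mol to +39.7 kcal/mol) at 51%; this step's class, at -46.0 kcal/mol, is of the first third; for related steps textbooks know this direction, the more downhill the earlier the saddle point, as the Hammond postulate. A next step of this step's class has one point to allow for around the class's median: eight of ten or more of its steps keep within that.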